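`C[B:2](C)[C@H:5]1[CH:3]=[CH:4][CH:6]=[C:9]1c1c(F)c(F)c(F)c(F)c1F`

Look at what sits around C5 in this reaction: `C[B:2](C)[C@H:5]1[CH:3]=[CH:4][CH:6]=[C:9]1c1c(F)c(F)c(F)c(F)c1F>>C[B:2](C)[C@@H:3]1[CH:5]=[C:9](c2c(F)c(F)c(F)c(F)c2F)[CH:6]=[CH:4]1`. On the left, C5 carries the dimethylboryl group and one hydrogen. Its ring neighbours are C3, with a hydrogen, and C9, with the pentafluorophenyl group. The ring has five carbons and holds two double bonds, C3-C4 and C6-C9. The step drawn here, read from left to right, is a [1,5]-sigmatropic shift of a boryl group around a cyclopentadiene ring. Which bonds must change? B2-C5 breaks and B2-C3 forms. In the ring, C5-C9 and C4-C6 rise to a double bond, while C3-C4 and C6-C9 drop to a single bond.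

What might you foresee from the drawing alone? The forecaster pictured the empty p orbital of boron bridging the ring carbons during the shift. It reasoned that the boron-carbon bond to be broken would be weak. It expected the aryl group next to C5 to raise the reactant slightly and to lower the barrier. The forecaster expected the two ends to lie close in energy. It reasoned that the boryl group would move away from the aryl group in the product. It expected the product to lie downhill of the reactant.

First, the convention for what comes: energies are given in electronic energy at ωB97M-V/def2-TZVP//B3LYP-D3(BJ)/def2-SVP in the gas phase, unless something else is named, and a barrier is counted from the reactant at its lowest located minimum. How high is the saddle point? The calculation finds a barrier of 4.9 kcal/mol in electronic energy above the reactant at its lowest located minimum at ωB97M-V/def2-TZVP//B3LYP-D3(BJ)/def2-SVP in the gas phase. The blind forecast of 11.0 kcal/mol for the barrier in electronic energy above the reactant at its lowest located minimum at ωB97M-V/def2-TZVP//B3LYP-D3(BJ)/def2-SVP in the gas phase came out 6.1 kcal/mol too high.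

Which other numbers belong to this same saddle point? Zero-point energy brings a barrier of 4.7 kcal/mol in electronic energy with zero-point energy above the reactant at its lowest located minimum at ωB97M-V/def2-TZVP//B3LYP-D3(BJ)/def2-SVP in the gas phase. The enthalpy of activation is the difference in enthalpy between the saddle point and the reactant, which holds the zero-point energy and the thermal energy of motion but no entropy term. Next comes a barrier of 4.2 kcal/mol in enthalpy above the reactant at its lowest located minimum at ωB97M-V/def2-TZVP//B3LYP-D3(BJ)/def2-SVP in the gas phase. The harmonic treatment yields a barrier of 5.5 kcal/mol in free energy (harmonic, 1 atm) above the reactant at its lowest located minimum at ωB97M-V/def2-TZVP//B3LYP-D3(BJ)/def2-SVP in the gas phase. Give the low modes their own treatment and you reach a barrier of 5.3 kcal/mol in free energy (low modes after Grimme, 1 atm) above the reactant at its lowest located minimum at ωB97M-V/def2-TZVP//B3LYP-D3(BJ)/def2-SVP in the gas phase.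

Now keep the geometries and change the method. The barrier in electronic energy above the reactant at its lowest located minimum in the gas phase, always with the saddle point and the minima on both sides as optimised at B3LYP-D3(BJ)/def2-SVP, comes to 6.4 kcal/mol at B3LYP-D3(BJ)/def2-SVP, 4.4 kcal/mol at M06-2X/6-31G(d), 4.4 kcal/mol at M06-2X/def2-TZVP, 6.1 kcal/mol at ωB97X-D/6-311+G(d,p) and 4.9 kcal/mol at ωB97M-V/def2-TZVP.

And a continuum around the molecule? For acetonitrile, going from the gas phase to the SMD (solvation model based on density) continuum model of acetonitrile at B3LYP-D3(BJ)/def2-SVP, in electronic energy, moves the barrier, counted from the reactant at its lowest located minimum, by 0.3 kcal/mol, which counts as about the same.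

Where does the step lead? The path shows a reaction energy in electronic energy between the minima at the two ends of the path at ωB97M-V/def2-TZVP//B3LYP-D3(BJ)/def2-SVP in the gas phase that comes to 2.7 kcal/mol. The calculation adds a reaction energy in electronic energy between the separate, relaxed molecules of the two sides at ωB97M-V/def2-TZVP//B3LYP-D3(BJ)/def2-SVP in the gas phase that comes to 2.2 kcal/mol. The blind forecast of -2.5 kcal/mol for the reaction energy in electronic energy between the separate, relaxed molecules of the two sides at ωB97M-V/def2-TZVP//B3LYP-D3(BJ)/def2-SVP in the gas phase came out 4.7 kcal/mol too low.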